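Which bonds have to be made and broken in `O=C(c1ccc([C:9]#[N+:2][S-:4])cc1)C(F)(F)F.Cl[C:5]#[CH:6]>>O=C(c1ccc(-[c:9]2[n:2][s:4][c:5](Cl)[cH:6]2)cc1)C(F)(F)F`, and what sits at the atoms that react?

Two bonds have to be made, C9-C6 and S4-C5, and no bond of the drawing has to be broken. The step drawn here, read from left to right, is a 1,3-dipolar cycloaddition of a nitrile sulfide to an alkyne.

Let us take the molecules one at a time. On the left stands `O=C(c1ccc([C:9]#[N+:2][S-:4])cc1)C(F)(F)F`, a benzene ring with two substituents para to each other. One is a ketone carbonyl group whose far side carries a trifluoromethyl group. The other is the nitrile sulfide unit, attached to the benzene ring through C9. In that unit C9 is triple-bonded to N2, N2 carries a formal positive charge, and the terminal atom S4 carries a formal negative charge. Its partner is `[CH:6]#[C:5]Cl`, chloroacetylene, where a triple bond joins C5 and C6. C5 bears the chlorine atom and C6 bears the hydrogen atom.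

On the right stands one molecule, `O=C(c1ccc(-[c:9]2[cH:6][c:5](Cl)[s:4][n:2]2)cc1)C(F)(F)F`. It holds the benzene ring and a new five-membered isothiazole ring, and it has no formal charges. The new ring runs C9, N2, S4, C5, C6 and closes back to C9. The new bond C9-C6 joins the carbon that bears the benzene ring to the carbon that bears hydrogen. The new bond S4-C5 joins the sulfur atom to the carbon that bears chlorine. C9-N2 and C6-C5, each drawn triple on the left, are bonds of the new ring on the right.

The energies are electronic, in the gas phase; a reaction energy is the difference between the separate, relaxed molecules of the two sides; one set of geometries, optimised at B3LYP-D3(BJ)/def2-SVP, serves both levels. This step's reaction energy reads -85.2 kcal/mol at B3LYP-D3(BJ)/def2-SVP and -92.6 kcal/mol at ωB97M-V/def2-TZVP; the shift is -7.4 kcal/mol. In this class, with 396 steps counted, the shift has a median of -6.5 kcal/mol, eight of ten from -8.3 kcal/mol to -4.7 kcal/mol; this step is among those counted and lies inside that span. For a further step of this class, the estimate of the reaction energy at ωB97M-V/def2-TZVP is the value at B3LYP-D3(BJ)/def2-SVP less 6.5 kcal/mol, usually to within 1.8 kcal/mol, as far as that span reaches from the median; the margin is on the shift between the two levels alone, not on how accurate either level is. This step by the rule: -85.2 kcal/mol less 6.5 kcal/mol comes to -91.7 kcal/mol; at ωB97M-V/def2-TZVP the calculation gives -92.6 kcal/mol; the difference, 0.9 kcal/mol, is inside the margin.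

How often such an estimate holds was counted on some computed cases of the class; for further cases it may hold less often.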